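Question: in `C=[C:7]1[O:6][C:4](=O)[C@:1]1(C)c1ccco1>>C=[C:7]=[O:6].C[C:1](c1ccco1)=[C:4]=O`, where C1-C7 and C4-O6 have to break, what does the step do to its atoms, and what barrier does it carry?

As drawn, from left to right, this step is a [2+2] cycloreversion of a 4-alkylidene beta-lactone to two ketenes.

The reactant `C=[C:7]1[O:6][C:4](=O)[C@:1]1(C)c1ccco1` holds a four-membered ring of C1, C4, O6 and C7, with the ring bonds C1-C4, C4-O6, O6-C7 and C1-C7. C4 is the carbonyl carbon of the lactone: it bears an exocyclic oxygen by a double bond and is singly bonded to the ring oxygen O6 and to C1. C7 is the alkylidene carbon: it bears an exocyclic methylene group by a double bond and is singly bonded to O6 and to C1. C1 is the quaternary ring carbon and the one stereocentre of the molecule. Beyond C4 and C7 it carries a methyl group and a furan ring, joined through the furan carbon next to the furan oxygen. O6 carries no substituent.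

C1-C7 and C4-O6 lie on opposite sides of the ring and share no atom, so the ring opens into two fragments, one holding C1 and C4, the other holding O6 and C7. No bond forms between atoms that were apart. O6-C7 rises to a double bond, which gives `C=[C:7]=[O:6]`, the parent ketene, where C7 bears the methylene group and O6 is a terminal oxygen. C1-C4 rises to a double bond, which gives `C[C:1](=[C:4]=O)c1ccco1`, a ketene where C1 bears the methyl group and the furan ring, and C4 bears its original exocyclic oxygen.

Gas phase, electronic energies, barriers from the reactant at its lowest located minimum; the geometries come from B3LYP-D3(BJ)/def2-SVP. Between M06-2X/def2-TZVP and ωB97M-V/def2-TZVP this step's barrier moves by +1.0 kcal/mol: from 48.5 kcal/mol to 49.5 kcal/mol. The 55 steps of its class computed alike show +0.5 kcal/mol in the median for that change, eight of ten between +0.1 kcal/mol and +1.0 kcal/mol: this step lies at the upper edge of that span. A small median move, +0.5 kcal/mol: what counts on a next step of this class computed alike is the allowance, 0.5 kcal/mol around the barrier at M06-2X/def2-TZVP with the median added: it held in eight of ten or more of these steps. On this step itself 48.5 kcal/mol with the median added gives 49.0 kcal/mol, 0.5 kcal/mol from the 49.5 kcal/mol at ωB97M-V/def2-TZVP: within that allowance; without the median added the miss is 1.0 kcal/mol; this step is itself among the 55 steps counted.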